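`[CH:1]#[CH:5].c1ccc2c(c1)O[B:4]([Cl:8])O2`

On the left, C1 and C5 of ethyne, `C#C`, are joined by a triple bond, and each bears one hydrogen and no other group. In the second molecule, `[Cl:8][B:4]1Oc2ccccc2O1`, B4 bears Cl8 and two oxygen atoms. The ring that contains these two oxygens is five-membered and is fused to a benzene ring. The right side is one molecule, `Cl/C=C\B1Oc2ccccc2O1`, and the step as a whole, with its atom labels, is `[CH:1]#[CH:5].c1ccc2c(c1)O[B:4]([Cl:8])O2>>c1ccc2c(c1)O[B:4](/[CH:1]=[CH:5]\[Cl:8])O2`. The step drawn here, read from left to right, is a haloboration of an alkyne, boron and the halogen adding to one side over four centres. Two bonds are new on the product side: C1-B4 and C5-Cl8. One bond is gone: B4-Cl8 breaks, and Cl8 passes from B4 to C5. C1-C5, a triple bond on the left, is drawn as a double bond on the right. In ethyne the two carbons are equivalent as drawn, and only their labels tell them apart. In the product they differ: C1 bears B4 and one hydrogen, and C5 bears Cl8 and one hydrogen. The double bond of the product is drawn with B4 and Cl8 on the same side and the two hydrogens on the other. No formal charge is drawn on any atom of the three molecules. A reaction energy is the difference between the separate, relaxed molecules of the two sides; the comparison is of electronic energies in the gas phase; one set of geometries, optimised at B3LYP-D3(BJ)/def2-SVP, serves both levels. At B3LYP-D3(BJ)/def2-SVP this step's reaction energy is -25.0 kcal/mol; at ωB97M-V/def2-TZVP it is -20.7 kcal/mol; the shift is +4.3 kcal/mol. For this class (62 counted steps), the median shift is +3.8 kcal/mol, with eight of ten between +2.6 kcal/mol and +4.3 kcal/mol; this step is among those counted and lies at the upper end of that span. As to a further step of the class, the reaction energy at ωB97M-V/def2-TZVP is estimated as the one at B3LYP-D3(BJ)/def2-SVP plus 3.8 kcal/mol, with a margin of 1.2 kcal/mol, that span's farthest reach from its median; such a margin covers the move from one level to the other and says nothing of the error left at the second. Applied to this step, the rule turns -25.0 kcal/mol into -21.2 kcal/mol (plus 3.8 kcal/mol); at ωB97M-V/def2-TZVP the calculation gives -20.7 kcal/mol; the difference, 0.5 kcal/mol, is inside the margin.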